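`N#C[C:5]1=[C:11](C#N)[C@:4]2(c3cccc(Cl)c3)[CH:8]=[CH:9][C@H:1]1[CH2:3][CH2:7]2`

What becomes of the bonds C4-C7 and C1-C3 in `N#C[C:5]1=[C:11](C#N)[C@:4]2(c3cccc(Cl)c3)[CH:8]=[CH:9][C@H:1]1[CH2:3][CH2:7]2>>N#C[c:5]1[c:11](C#N)[c:4](-c2cccc(Cl)c2)[cH:8][cH:9][cH:1]1.[CH2:3]=[CH2:7]`?

As drawn, from left to right, this step is a retro-Diels-Alder loss of an alkene from a bicyclooctadiene to an arene.

Both bonds break, and the drawing shows no bond between atoms that stand unbonded on the left side.

What is the molecule on the left? It is a single bicyclic molecule with three six-membered rings. Three bridges of two carbons each join the bridgehead carbons C1 and C4: C5 and C11, C8 and C9, C3 and C7. C5-C11 and C8-C9 are drawn as double bonds, and C3-C7 is drawn as a single bond.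

What sits at these atoms? C4 carries a phenyl ring with a chlorine atom in the meta position, and C1 carries one hydrogen. C3 and C7 are methylene carbons, with C3 bonded to C1 and C7 bonded to C4. C5, bonded to C1, and C11, bonded to C4, carry one cyano group each. C8, bonded to C4, and C9, bonded to C1, carry one hydrogen each.

What stands on the right? There are two molecules. One is ethene, made of C3 and C7 alone: C3-C7 rises to a double bond. The other holds the remaining six bridgehead and bridge carbons, C1, C5, C11, C4, C8 and C9, in one benzene ring. In that ring, the three substituted carbons C4, C11 and C5 are neighbours in a row, and C1, C9 and C8 are the three carbons with hydrogen.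

Electronic energies in the gas phase are used throughout; each reaction energy is taken between the separate, relaxed molecules of the two sides; one set of geometries, optimised at B3LYP-D3(BJ)/def2-SVP, serves both levels.

For this step the calculation gives a reaction energy of -0.4 kcal/mol at B3LYP-D3(BJ)/def2-SVP and of 3.4 kcal/mol at ωB97M-V/def2-TZVP; the shift is +3.8 kcal/mol; the reaction energy's sign turns between the two levels.

Among the 149 steps counted for this class, the median shift is +3.6 kcal/mol and eight of ten fall between +2.4 kcal/mol and +5.3 kcal/mol; this step is among those counted and lies inside that span.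

On a further step of the class, add 3.6 kcal/mol to the value at B3LYP-D3(BJ)/def2-SVP, and the result estimates that step's reaction energy at ωB97M-V/def2-TZVP, with a margin of 1.7 kcal/mol, that span's farthest reach from its median; such a margin covers the move from one level to the other and says nothing of the error left at the second.

For this step the rule yields -0.4 kcal/mol plus 3.6 kcal/mol, that is 3.2 kcal/mol; the value computed at ωB97M-V/def2-TZVP is 3.4 kcal/mol, 0.2 kcal/mol away, inside the margin.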